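`C[C:6](=[O:2])[N:9](c1cccnc1)[SiH3:7]`

The nitrogen N9 carries three groups: a silyl group through Si7, a pyridine ring, and the carbonyl carbon C6. C6 also bears a methyl group and the doubly bonded oxygen O2, so N9 and O2 sit on the same carbon. The reaction as drawn is `C[C:6](=[O:2])[N:9](c1cccnc1)[SiH3:7]>>C/[C:6]([O:2][SiH3:7])=[N:9]\c1cccnc1`. As drawn, from left to right, this step is a 1,3-shift of a silyl group from nitrogen to oxygen. Reading across, the Si7-O2 bond forms and the Si7-N9 bond breaks, while N9-C6 rises to a double bond and C6-O2 drops to a single bond. The methyl group stays on C6 and the pyridine ring stays on N9.

The forecaster pictured silicon bound to N9 and O2 at once on the way across. The forecaster reasoned that silicon would tolerate such a five-coordinate arrangement fairly well. It expected some cost all the same from the cyclic bridge and from partial loss of amide conjugation. For the two ends of the step, the forecaster reasoned that silicon would prefer oxygen over nitrogen. It expected the lost amide conjugation to work against that preference. It expected conjugation of the new carbon-nitrogen double bond with the pyridine ring to help the product. The forecaster concluded that the product should be the more stable side.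

What follows is electronic energy at ωB97M-V/def2-TZVP on geometries from B3LYP-D3(BJ)/def2-SVP in the gas phase wherever nothing else is named, with each barrier counted from the reactant at its lowest located minimum. Passing the saddle point takes a 10.6 kcal/mol barrier in electronic energy above the reactant at its lowest located minimum at ωB97M-V/def2-TZVP//B3LYP-D3(BJ)/def2-SVP in the gas phase. As to the height of the climb, the blind forecast of 24.0 kcal/mol for the barrier in electronic energy above the reactant at its lowest located minimum at ωB97M-V/def2-TZVP//B3LYP-D3(BJ)/def2-SVP in the gas phase was 13.4 kcal/mol too high.

Zero-point vibration brings in a 10.5 kcal/mol barrier in electronic energy with zero-point energy above the reactant at its lowest located minimum at ωB97M-V/def2-TZVP//B3LYP-D3(BJ)/def2-SVP in the gas phase. The enthalpy of activation is the heat content of the saddle point minus that of the reactant, with zero-point and thermal vibrational energy counted in both. The enthalpy count yields a 10.0 kcal/mol barrier in enthalpy above the reactant at its lowest located minimum at ωB97M-V/def2-TZVP//B3LYP-D3(BJ)/def2-SVP in the gas phase. Free energy comes next, with an 11.7 kcal/mol barrier in free energy (harmonic, 1 atm) above the reactant at its lowest located minimum at ωB97M-V/def2-TZVP//B3LYP-D3(BJ)/def2-SVP in the gas phase. Going from electronic energy to free energy (harmonic, 1 atm) at B3LYP-D3(BJ)/def2-SVP in the gas phase raises the barrier, counted from the reactant at its lowest located minimum, by 1.1 kcal/mol. Treating the low modes after Grimme gives an 11.2 kcal/mol barrier in free energy (low modes after Grimme, 1 atm) above the reactant at its lowest located minimum at ωB97M-V/def2-TZVP//B3LYP-D3(BJ)/def2-SVP in the gas phase. A change of standard state leaves an 11.2 kcal/mol barrier in free energy (low modes after Grimme, 1 M) above the reactant at its lowest located minimum at ωB97M-V/def2-TZVP//B3LYP-D3(BJ)/def2-SVP in the gas phase. The harmonic counterpart at that standard state is an 11.7 kcal/mol barrier in free energy (harmonic, 1 M) above the reactant at its lowest located minimum at ωB97M-V/def2-TZVP//B3LYP-D3(BJ)/def2-SVP in the gas phase.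

A second starting point is the minimum at the reactant end of the path, which gives a 10.6 kcal/mol barrier in electronic energy above the minimum at the reactant end of the path at ωB97M-V/def2-TZVP//B3LYP-D3(BJ)/def2-SVP in the gas phase.

The step leads to the silyl group on O2. The path ends with a 0.9 kcal/mol reaction energy in electronic energy between the minima at the two ends of the path at ωB97M-V/def2-TZVP//B3LYP-D3(BJ)/def2-SVP in the gas phase. The same minima show a 2.1 kcal/mol reaction energy in electronic energy between the minima at the two ends of the path at B3LYP-D3(BJ)/def2-SVP in the gas phase. The two sides have a 0.9 kcal/mol reaction energy in electronic energy between the separate, relaxed molecules of the two sides at ωB97M-V/def2-TZVP//B3LYP-D3(BJ)/def2-SVP in the gas phase. The blind forecast of -4.0 kcal/mol for the reaction energy in electronic energy between the separate, relaxed molecules of the two sides at ωB97M-V/def2-TZVP//B3LYP-D3(BJ)/def2-SVP in the gas phase was 4.9 kcal/mol too low.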